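In the bridged lactone of `O=[C:4]1[C@@H:1]2[CH:11]=[C:8](c3ccccc3)[C@H:5]([O:10]1)[CH:3]=[C:9]2C(F)F>>O=[C:4]=[O:10].FC(F)[c:9]1[cH:1][cH:11][c:8](-c2ccccc2)[cH:5][cH:3]1`, the carbonyl carbon C4 is bonded to the bridgehead C1 and to the ring oxygen O10, and O10 is bonded to the other bridgehead, C5. The phenyl group stands on C8, right next to C5. The difluoromethyl group stands on C9, right next to C1. The ring atoms C11 and C3 each carry one hydrogen, and so do the two bridgeheads. The two drawn ring double bonds are C11-C8 and C3-C9, so each bridgehead has one alkene neighbour bearing a substituent and one bearing only hydrogen.

The step drawn here, read from left to right, is a retro-Diels-Alder loss of carbon dioxide from the bicyclic adduct of a 2-pyrone and an alkyne.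

Two bonds break, C1-C4 and C5-O10. C4 and O10 leave with the carbonyl oxygen as carbon dioxide, and C4-O10 rises to a double bond. The carbon ring stays behind in `FC(F)c1ccc(-c2ccccc2)cc1`, with the phenyl group and the difluoromethyl group opposite each other.

The forecaster reasoned that the step should release a great deal of energy because an aromatic ring and carbon dioxide would form. It reasoned that this driving force should ease the barrier. The forecaster reasoned that C5-O10 should stretch ahead of C1-C4 because the carbonyl group could accept electron density. It thought the stiffer C1-C4 should break later. Both changes were expected within a single concerted stage with one transition state. The forecaster concluded that the strong driving force should place that transition state early.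

Now to the path itself. The level is B3LYP-D3(BJ)/def2-SVP in the gas phase and the energies are given in electronic energy, unless something else is named; a barrier is counted from the minimum at the reactant end of the path. Bond orders are Wiberg bond orders in the IAO basis.

Along the path the two bonds to watch are C1-C4 and C5-O10: at 2% of the stretch of the path in which the bonds change the electronic energy at B3LYP-D3(BJ)/def2-SVP in the gas phase is 4.8 kcal/mol above the minimum at the reactant end of the path, with C1-C4 at 1.56 Å (bond order 0.87), C5-O10 at 1.58 Å (0.82).

Where does the transition state lie on the way over? The transition state lies at 35% of the stretch of the path in which the bonds change. The blind forecast that the transition state would be early holds: judged by how far the bond changes have come at the transition state, 39% on average (under 40% early, over 60% late), the transition state is early; the per cent of the stretch says where it lies on the way, which is another measure.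

How high is the climb to it? The calculation gives a 19.9 kcal/mol barrier in electronic energy above the minimum at the reactant end of the path at ωB97M-V/def2-TZVP//B3LYP-D3(BJ)/def2-SVP in the gas phase. Next to it stands a 15.3 kcal/mol barrier in electronic energy above the minimum at the reactant end of the path at B3LYP-D3(BJ)/def2-SVP in the gas phase. The blind forecast of 28.0 kcal/mol for the barrier in electronic energy above the minimum at the reactant end of the path at B3LYP-D3(BJ)/def2-SVP in the gas phase lies 12.7 kcal/mol over the calculated value.

Do C5-O10 and C1-C4 change together or one after the other? The blind forecast that C5-O10 would change before C1-C4 along the path holds: along the path C5-O10 changes before C1-C4. C5-O10 reaches half of its change at 36% of the stretch of the path in which the bonds change, and C1-C4 reaches half of its change at 51% of that stretch. For the overall shape of the path, the blind forecast that the path would run in one stage holds: along the path the bonds change in one stage.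

Now C1-C4 and C5-O10 once more: at 99% of the stretch of the path in which the bonds change the electronic energy at B3LYP-D3(BJ)/def2-SVP in the gas phase is 24.4 kcal/mol below the minimum at the reactant end of the path, with C1-C4 at 2.38 Å (bond order 0.07), C5-O10 at 2.38 Å (0.02).

There, at 99% of that stretch the path is not yet at its end: the energy there lies 28.0 kcal/mol above the minimum at the product end of the path. The step has a reaction energy in electronic energy between the minima at the two ends of the path at B3LYP-D3(BJ)/def2-SVP in the gas phase that comes to -52.4 kcal/mol.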